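Trifluoromethyl member: `Fc1cccc([C:7]([CH:4]=[C:5]=[O:10])=[O:6])c1.FC(F)(F)[CH:8]=[O:3]>>Fc1cccc([C:7]2=[CH:4][C:5](=[O:10])[O:3][C@@H:8](C(F)(F)F)[O:6]2)c1`

Hydrogen member: `Fc1cccc([C:7]([CH:4]=[C:5]=[O:10])=[O:6])c1.[CH2:8]=[O:3]>>Fc1cccc([C:7]2=[CH:4][C:5](=[O:10])[O:3][CH2:8][O:6]2)c1`

One class holds both reactions shown: taken from left to right as drawn, either one is a [4+2] cycloaddition of an alpha-oxoketene with a carbonyl compound to a 1,3-dioxin-4-one.

Same in both reactions: the left-hand side holds the alpha-oxoketene `[O:10]=[C:5]=[CH:4][C:7](=[O:6])c1cccc(F)c1` and one aldehyde. In the ketene, C7 carries the fluorophenyl ring and the ketone oxygen O6, and is joined through C4 to the ketene carbon C5. The aldehyde brings the carbonyl pair C8 and O3: `[O:3]=[CH:8]C(F)(F)F` in the trifluoromethyl member, `[CH2:8]=[O:3]` in the hydrogen member. The right-hand side is one molecule each: `[O:10]=[C:5]1[CH:4]=[C:7](c2cccc(F)c2)[O:6][C@H:8](C(F)(F)F)[O:3]1` for the trifluoromethyl member, `[O:10]=[C:5]1[CH:4]=[C:7](c2cccc(F)c2)[O:6][CH2:8][O:3]1` for the hydrogen member. Its ring has six atoms: C7, C4, C5, O3, C8, O6. Two bonds are new in both reactions: O6-C8 forms and C5-O3 forms. No pair of bonded atoms comes apart, so what is gone are double bonds: O6-C7 drops to a single bond, C4-C5 drops to a single bond and C8-O3 drops to a single bond, while C7-C4 rises to a double bond. The one group changed sits on C8: the trifluoromethyl group in the trifluoromethyl member, a hydrogen in the hydrogen member. C8 is itself an atom whose bonds change, so the group stands directly on a reacting atom, on both sides of the arrow. On the right-hand side, C8 is the ring carbon between O3 and O6.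

What is compared throughout is the reaction energy at B3LYP-D3(BJ)/def2-SVP in the gas phase; the four numbers rest on the structures optimised at B3LYP-D3(BJ)/def2-SVP, on which the harmonic frequencies are computed at the same level; lower means more negative or less positive, and a lower member is named only where the two differ by more than 1.0 kcal/mol; for both members the reaction energy is taken between the separate, relaxed molecules of the two sides, right-hand side less left-hand side; in the free energies the temperature is 298.15 K and each molecule is an ideal gas at 1 atm; a product that is one molecule has less free motion than the two reactants had, and only the free energy counts that loss of entropy.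

The trifluoromethyl member has a reaction energy of -36.2 kcal/mol in electronic energy, the hydrogen member one of -36.7 kcal/mol; with a difference of 0.5 kcal/mol no lower member is named.

The reaction energies in free energy are -16.4 kcal/mol (the trifluoromethyl member) and -17.5 kcal/mol (the hydrogen member): a difference of 1.1 kcal/mol, and the hydrogen member lies lower.

The difference, the hydrogen member's reaction energy less the trifluoromethyl member's, is what a formal exchange would cost or give: the hydrogen member's reaction forwards together with the trifluoromethyl member's backwards.

On going from electronic energy to free energy the reaction energy of the trifluoromethyl member shifts by +19.8 kcal/mol, the one of the hydrogen member by +19.2 kcal/mol; the difference reads -0.5 kcal/mol in electronic energy and -1.1 kcal/mol in free energy and so changes by 0.6 kcal/mol.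

From 468 reactions of this class 824 pairs were formed and counted: the median shift of a reaction energy is 19.7 kcal/mol in size, the median change of a difference 0.4 kcal/mol; eight in ten differences change by 0.8 kcal/mol or less; a lower member can be named in electronic energy in 551 pairs: in free energy the same member is lower in 498, the other in 3, and the call is too close in 50; this pair was itself counted.

Given a further pair from this class, take the difference in free energy to be its value in electronic energy: within 0.8 kcal/mol of that value eight times out of ten; of the 551 ranked pairs the ranking survives in 498; the 0.4 kcal/mol of a difference compares with 19.7 kcal/mol for a reaction energy on its own: at least double; what is measured is the change of the kind of energy, not the error of the harmonic treatment.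

This pair: a change of 0.6 kcal/mol in the difference, within the 0.8 kcal/mol that covers eight pairs in ten; in electronic energy no lower member can be named, while in free energy the hydrogen member lies lower.

How often such an estimate holds was counted on some computed cases of the class; for further cases it may hold less often.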